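`COC(=O)[CH:7]=[N+:1]=[N-:2].CC[C:4](C)=[S:9]`

Two bonds have to be made, C7-S9 and N2-C4, in the reaction `COC(=O)[CH:7]=[N+:1]=[N-:2].CC[C:4](C)=[S:9]>>CC[C@:4]1(C)[N:2]=[N:1][C@@H:7](C(=O)OC)[S:9]1`. Of the bonds already present, C7-N1 drops to a single bond, and S9-C4 drops to a single bond. The left side of the drawing sets out the players. C7 carries one hydrogen and the ester group, N1 bears a formal positive charge and N2 a formal negative charge. On the other molecule, C4 carries a methyl and an ethyl group and is double-bonded to the sulfur atom S9. With the new bonds in place, C4, N2, N1, C7 and S9 make up a five-membered ring, and the product carries no formal charges. Both C4 and C7 are stereocentres in the product as drawn. The step drawn here, read from left to right, is a 1,3-dipolar cycloaddition of a diazo compound to a thiocarbonyl group.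

The saddle point of this step and the minima on both sides were optimised at B3LYP-D3(BJ)/def2-SVP in the gas phase. At the saddle point the reacting atoms form a ring of five atoms, and the carbonyl group on C7 is s-cis, its oxygen on the same side of its bond to C7 as the double bond C7-N1. Every other level named below is a single point on those structures. How high does this saddle point lie above the separated molecules? How far does that number shift at another level, and in which direction? And what becomes of the reaction energy?

Energies are given in electronic energy at B3LYP-D3(BJ)/def2-SVP in the gas phase, unless something else is named, and a barrier is counted from the separated molecules. The shifts come first, each one measured from the level of the geometry. The first single point keeps the functional and changes the basis set: in electronic energy in the gas phase, the change from B3LYP-D3(BJ)/def2-SVP to B3LYP-D3(BJ)/def2-TZVP//B3LYP-D3(BJ)/def2-SVP raises the barrier, counted from the separated molecules, by 3.8 kcal/mol. The second keeps the basis set and changes the functional: in electronic energy in the gas phase, the change from B3LYP-D3(BJ)/def2-SVP to PBE0-D3(BJ)/def2-SVP//B3LYP-D3(BJ)/def2-SVP moves the barrier, counted from the separated molecules, by 0.9 kcal/mol, which counts as about the same. The third and fourth change functional and basis set at once. For the third, in electronic energy in the gas phase, the change from B3LYP-D3(BJ)/def2-SVP to ωB97M-V/def2-TZVP//B3LYP-D3(BJ)/def2-SVP raises the barrier, counted from the separated molecules, by 4.7 kcal/mol. For the fourth, in electronic energy in the gas phase, the change from B3LYP-D3(BJ)/def2-SVP to ωB97X-D/def2-TZVP//B3LYP-D3(BJ)/def2-SVP raises the barrier, counted from the separated molecules, by 8.1 kcal/mol. With the shifts in hand, the barriers themselves can be stated in the same order of levels. The barrier in electronic energy above the separated molecules in the gas phase, always with the saddle point and the minima on both sides as optimised at B3LYP-D3(BJ)/def2-SVP, comes to 5.3 kcal/mol at B3LYP-D3(BJ)/def2-SVP, 9.1 kcal/mol at B3LYP-D3(BJ)/def2-TZVP, 4.4 kcal/mol at PBE0-D3(BJ)/def2-SVP, 10.0 kcal/mol at ωB97M-V/def2-TZVP and 13.4 kcal/mol at ωB97X-D/def2-TZVP.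

The two ends of the step remain, taken in the same order. The optimised minima give a -24.8 kcal/mol reaction energy in electronic energy between the separate, relaxed molecules of the two sides at B3LYP-D3(BJ)/def2-SVP in the gas phase. The first single point yields a -19.9 kcal/mol reaction energy in electronic energy between the separate, relaxed molecules of the two sides at B3LYP-D3(BJ)/def2-TZVP//B3LYP-D3(BJ)/def2-SVP in the gas phase. Next stands a -31.7 kcal/mol reaction energy in electronic energy between the separate, relaxed molecules of the two sides at PBE0-D3(BJ)/def2-SVP//B3LYP-D3(BJ)/def2-SVP in the gas phase. Then comes a -29.0 kcal/mol reaction energy in electronic energy between the separate, relaxed molecules of the two sides at ωB97M-V/def2-TZVP//B3LYP-D3(BJ)/def2-SVP in the gas phase. The fourth single point yields a -24.5 kcal/mol reaction energy in electronic energy between the separate, relaxed molecules of the two sides at ωB97X-D/def2-TZVP//B3LYP-D3(BJ)/def2-SVP in the gas phase.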